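Look with me at what sits on the reacting atoms in `Cl[C:1][CH2:8]C1CCCC1>>Cl/[CH:1]=[CH:8]/C1CCCC1`. What does C1 carry on the left? It carries a chlorine atom and it is joined to C8, and those are its two neighbours. On the left, C1 bears no hydrogen at all. And C8? It carries two hydrogens, one of them named H8, and a cyclopentyl group. That group is a saturated ring of five carbon atoms, joined to the chain through one of them. You can see that the chlorine sits on one reacting carbon and the ring on the other, right next to it.

As drawn, from left to right, this step is a 1,2-shift of hydrogen in a singlet carbene.

Now read the bonds from left to right, as you would on the board. Which atom changes its place? H8 does: it leaves C8 and ends on C1. The bond H8-C1 forms. The bond H8-C8 breaks. C8-C1 rises to a double bond. You have one bond made, one bond lost and one bond that gains in order, and all three lie among the same three atoms.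

What stays where it was? The chlorine stays on C1, and the cyclopentyl group stays on C8. None of the ring's own bonds changes either. Now look at the right side. What does each carbon of the double bond carry there? C1 bears the chlorine and the former H8, and C8 bears its remaining hydrogen and the ring. Each of the two carbons now has one hydrogen and one group. The product is an alkene with a chlorine on one end and a cyclopentyl group on the other, drawn with those two groups on opposite sides of the double bond.

Count the atoms on both sides, and you find seven carbons, eleven hydrogens and one chlorine each time, so the two molecules are isomers. The reactant and the product differ in the place of H8 and in the bond between C1 and C8.

At B3LYP-D3(BJ)/def2-SVP in the gas phase: electronic energies, counted from the minimum at the reactant end of the path; a bond's progress is the share made of its change in Wiberg bond order between the path's two ends. 9.5 kcal/mol is the barrier, -61.0 kcal/mol the reaction energy. At the saddle point H8-C1 measures 1.33 Å (bond order 0.45) and H8-C8 measures 1.30 Å (bond order 0.46). The 74 steps of its class, computed alike, have a median of 48% for how far the two forming and breaking bonds have come at the saddle point, and eight of ten lie between 38% and 52%; here it is 46% on the mean: this step lies inside that span. Cut in two at their median reaction energy, -53.6 kcal/mol, these steps part so: the more downhill half has its saddle points at a median of 44%, the other half at 51%: in this class the bonds have come less far at the saddle points of the more downhill steps; this step is of the more downhill half. Beside two other classes computed alike, from the most downhill on, each with its median reaction energy and the median of how far the bonds have come at its saddle points: this step's own class, 74 steps: -53.6 kcal/mol, 48%; 32 steps of the kind a cycloreversion of a primary ozonide to a carbonyl oxide and a carbonyl compound: -10.1 kcal/mol, 54%; 45 steps of the kind a 1,3-silyl shift of an allylsilane: +4.2 kcal/mol, 52%. On a next step of this step's class allow for 10 points to either side of the class's median: eight of ten or more of its steps lie within that; less far the more downhill that next step is.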